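Drawn in full, the step is `CC(=O)OC[C:6](COC(C)=O)=[CH:5][CH2:4][N:9]=[N+:3]=[N-:1]>>CC(=O)OC[C:6](COC(C)=O)([CH:5]=[CH2:4])[N:1]=[N+:3]=[N-:9]`. On the left, the azide chain N9, N3, N1 hangs from the methylene carbon C4 through N9. C4 is joined to C5, which carries one hydrogen and is double-bonded to C6. C6 bears two identical arms, each a methylene carrying an acetate ester, and these arms stay untouched on the right. There, C6 carries the azide chain through N1, and N9 has become the end atom of that chain. N1-C6 forms and N9-C4 breaks. In the same step, C4-C5 rises to a double bond and C5-C6 drops to a single bond, leaving a vinyl group on C6.

The step drawn here, read from left to right, is a [3,3]-sigmatropic shift of an allylic azide (Winstein rearrangement).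

How high is the barrier of this shift? Does the number stay put when the energy is taken at other levels on the same structures? And where does the path end relative to its start?

One convention comes first: what follows is electronic energy at ωB97M-V/def2-TZVP on geometries from B3LYP-D3(BJ)/def2-SVP in the gas phase wherever nothing else is named, with each barrier counted from the reactant at its lowest located minimum. The calculation assigns the shift a 26.3 kcal/mol barrier above the reactant at its lowest located minimum, in electronic energy at ωB97M-V/def2-TZVP//B3LYP-D3(BJ)/def2-SVP in the gas phase.

The same saddle point can now be quoted at the other levels. Keeping the structures of the saddle point and of the minima on both sides as B3LYP-D3(BJ)/def2-SVP gave them, the barrier in electronic energy above the reactant at its lowest located minimum in the gas phase is 24.0 kcal/mol at B3LYP-D3(BJ)/def2-SVP, 24.0 kcal/mol at B3LYP/6-31G(d), 27.3 kcal/mol at M06-2X/def2-TZVP, 27.2 kcal/mol at PBE0-D3(BJ)/def2-SVP and 26.3 kcal/mol at ωB97M-V/def2-TZVP.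

Each of these values can be held against the level that supplied the structures. One pairing stays within the same functional: in electronic energy in the gas phase, the change from B3LYP-D3(BJ)/def2-SVP to B3LYP/6-31G(d)//B3LYP-D3(BJ)/def2-SVP moves the barrier, counted from the reactant at its lowest located minimum, by 0.0 kcal/mol, which counts as about the same (this shift includes the effect of dropping the dispersion correction). In a second pairing, in electronic energy in the gas phase, the change from B3LYP-D3(BJ)/def2-SVP to M06-2X/def2-TZVP//B3LYP-D3(BJ)/def2-SVP raises the barrier, counted from the reactant at its lowest located minimum, by 3.3 kcal/mol. In the third, in electronic energy in the gas phase, the change from B3LYP-D3(BJ)/def2-SVP to PBE0-D3(BJ)/def2-SVP//B3LYP-D3(BJ)/def2-SVP raises the barrier, counted from the reactant at its lowest located minimum, by 3.2 kcal/mol.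

What remains is where the step leads. The shift has a reaction energy of 2.9 kcal/mol between the minima at the two ends of the path, in electronic energy at ωB97M-V/def2-TZVP//B3LYP-D3(BJ)/def2-SVP in the gas phase. It also has a reaction energy of 4.6 kcal/mol between the minima at the two ends of the path, in electronic energy at B3LYP-D3(BJ)/def2-SVP in the gas phase.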